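How high is the barrier of this step, and what do people mean when they quote several different numbers for it?

Begin with the groups on the reacting atoms, as drawn: `CC[C:8]#[N+:4][O-:7].CCO[C:9](C)=[CH2:3]>>CCO[C@:9]1(C)[C:8](CC)=[N:4][O:7][CH2:3]1`. An ethyl group sits on C8, and C8 is joined by its triple bond to N4, which carries O7. On the other molecule, C9 carries a methyl group and an ethoxy group, and its double bond runs to C3, a bare methylene end. The drawing has C8-C9 and O7-C3 form, and the product holds a ring of five atoms. The step drawn here, read from left to right, is a 1,3-dipolar cycloaddition of a nitrile oxide to an alkene.

Before any calculation, one could reason from these structures alone. The forecaster reasoned that the ethoxy group on C9 would polarise the double bond, and that this would lower the barrier somewhat. It reasoned that C9 would pay a cost on becoming a quaternary carbon. The ethyl group on C8 should add slightly to that cost. The forecaster concluded that these effects would roughly cancel. The forecaster argued that two pi bonds would give way to two new sigma bonds and a stable ring, and it expected the step to run strongly downhill.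

Now for the calculation. What follows is electronic energy at ωB97M-V/def2-TZVP on geometries from B3LYP-D3(BJ)/def2-SVP in the gas phase, with each barrier counted from the separated molecules, wherever nothing else is named. The calculation finds a barrier of 21.4 kcal/mol above the separated molecules, in electronic energy at ωB97M-V/def2-TZVP//B3LYP-D3(BJ)/def2-SVP in the gas phase. The blind forecast of 13.0 kcal/mol for the barrier in electronic energy above the separated molecules at ωB97M-V/def2-TZVP//B3LYP-D3(BJ)/def2-SVP in the gas phase lies 8.4 kcal/mol under the calculated value.

Every number from here on belongs to the same saddle point, so first keep the structures and change the kind of energy. With zero-point energy comes a barrier of 22.6 kcal/mol above the separated molecules, in electronic energy with zero-point energy at ωB97M-V/def2-TZVP//B3LYP-D3(BJ)/def2-SVP in the gas phase. Enthalpy brings a barrier of 21.8 kcal/mol above the separated molecules, in enthalpy at ωB97M-V/def2-TZVP//B3LYP-D3(BJ)/def2-SVP in the gas phase. Free energy brings a barrier of 36.2 kcal/mol above the separated molecules, in free energy (harmonic, 1 atm) at ωB97M-V/def2-TZVP//B3LYP-D3(BJ)/def2-SVP in the gas phase. The treatment of low modes gives a barrier of 36.6 kcal/mol above the separated molecules, in free energy (low modes after Grimme, 1 atm) at ωB97M-V/def2-TZVP//B3LYP-D3(BJ)/def2-SVP in the gas phase.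

A standard state is the reference concentration that a free energy refers to, for dissolved molecules a fixed number of moles per litre. Changing it gives a barrier of 34.3 kcal/mol above the separated molecules, in free energy (harmonic, 1 M) at ωB97M-V/def2-TZVP//B3LYP-D3(BJ)/def2-SVP in the gas phase. With the low modes treated as well, the value is a barrier of 34.7 kcal/mol above the separated molecules, in free energy (low modes after Grimme, 1 M) at ωB97M-V/def2-TZVP//B3LYP-D3(BJ)/def2-SVP in the gas phase.

Now keep the geometries and change the method. Level after level on the same structures (the saddle point and the minima on both sides, from B3LYP-D3(BJ)/def2-SVP), the barrier in electronic energy above the separated molecules in the gas phase reads 15.6 kcal/mol at B3LYP-D3(BJ)/def2-SVP, 13.6 kcal/mol at B3LYP-D3(BJ)/6-31G(d), 24.3 kcal/mol at M06-2X/def2-TZVP, 21.2 kcal/mol at ωB97X-D/6-311+G(d,p) and 21.4 kcal/mol at ωB97M-V/def2-TZVP. Taken one at a time, set against B3LYP-D3(BJ)/def2-SVP, B3LYP-D3(BJ)/6-31G(d)//B3LYP-D3(BJ)/def2-SVP lowers the barrier, counted from the separated molecules, by 2.0 kcal/mol; both barriers are in electronic energy in the gas phase. Next, set against B3LYP-D3(BJ)/def2-SVP, M06-2X/def2-TZVP//B3LYP-D3(BJ)/def2-SVP raises the barrier, counted from the separated molecules, by 8.7 kcal/mol; both barriers are in electronic energy in the gas phase. Then, set against B3LYP-D3(BJ)/def2-SVP, ωB97X-D/6-311+G(d,p)//B3LYP-D3(BJ)/def2-SVP raises the barrier, counted from the separated molecules, by 5.6 kcal/mol; both barriers are in electronic energy in the gas phase.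

That leaves the place where the step leads. The path ends with a reaction energy that comes to -38.5 kcal/mol between the minima at the two ends of the path, in electronic energy at ωB97M-V/def2-TZVP//B3LYP-D3(BJ)/def2-SVP in the gas phase. The same path also shows a reaction energy that comes to -29.7 kcal/mol between the minima at the two ends of the path, in electronic energy at B3LYP-D3(BJ)/def2-SVP in the gas phase. The two sides also have a reaction energy that comes to -42.8 kcal/mol between the separate, relaxed molecules of the two sides, in electronic energy at ωB97M-V/def2-TZVP//B3LYP-D3(BJ)/def2-SVP in the gas phase. The blind forecast of -44.0 kcal/mol for the reaction energy in electronic energy between the separate, relaxed molecules of the two sides at ωB97M-V/def2-TZVP//B3LYP-D3(BJ)/def2-SVP in the gas phase lies 1.2 kcal/mol under the calculated value and counts as a hit.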